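`CC(C)(Cl)[C:3]#[CH:4].C[BH:1]C>>CC(C)(Cl)/[CH:3]=[CH:4]/[B:1](C)C`

`CC(C)(c1ccco1)[C:3]#[CH:4].C[BH:1]C>>CC(C)(c1ccco1)/[CH:3]=[CH:4]/[B:1](C)C`

The pair shown is made of two reactions of a single class: from left to right as drawn, a hydroboration of an alkyne by a free monomeric borane, boron and hydrogen adding to one side over four centres each time.

The single change between the two structures is one group: the chloro member carries a chlorine atom where the 2-furyl member carries a furan ring, attached through the ring carbon next to the ring oxygen. On the left-hand side of each reaction stand two molecules. One is an alkyne with its triple bond between C3 and C4 and a hydrogen on C4. The other is the same borane for both members, with two methyl groups and H1 on B1. On the right-hand side stands one molecule. It has two bonds that the left-hand side lacks, C4-B1 and C3-H1. The bond B1-H1 is gone, and C4-C3 is a double bond where the left-hand side has a triple bond. All of this is the same for both members. The changed group stands on the carbon that also carries two methyl groups. On both sides of each reaction that carbon is bonded to C3, so the group sits one carbon away from C3 and on no atom whose bonds change.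

Two reaction energies within 1.0 kcal/mol of each other are too close to call; otherwise the more negative one is named as the lower; the four reaction energies are electronic energies, computed at B3LYP-D3(BJ)/def2-SVP; the four numbers rest on the structures optimised in the gas phase; for both members the reaction energy is taken between the separate, relaxed molecules of the two sides, right-hand side less left-hand side.

The chloro member's reaction energy in the gas phase amounts to -56.7 kcal/mol, the 2-furyl member's to -54.9 kcal/mol: the chloro member is lower in reaction energy by 1.8 kcal/mol.

In a conductor-like polarizable continuum model of acetonitrile the chloro member shows a reaction energy of -55.0 kcal/mol, the 2-furyl member one of -53.6 kcal/mol: a difference of 1.4 kcal/mol, and the chloro member lies lower.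

The difference, the 2-furyl member's reaction energy less the chloro member's, is what a formal exchange would cost or give: the 2-furyl member's reaction forwards together with the chloro member's backwards.

Putting the conductor-like model of acetonitrile in place of the gas phase shifts the chloro member's reaction energy by +1.7 kcal/mol and the 2-furyl member's by +1.3 kcal/mol; the difference between the two changes by 0.4 kcal/mol, from +1.8 kcal/mol to +1.4 kcal/mol.

For 75 pairs from 50 reactions of the class, a reaction energy shifts by 2.0 kcal/mol in the median, a difference by 0.2 kcal/mol (sizes only); eight in ten differences change by 0.5 kcal/mol at most; 50 pairs can be ranked in the gas phase, and in the conductor-like model of acetonitrile the ranking is unchanged in 48, reversed in none and lost, as too close, in 2; this pair is part of that count.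

On a further pair from this class, estimate the difference in the conductor-like model of acetonitrile by the one in the gas phase; eight times out of ten the two lie within 0.5 kcal/mol; the lower member stays the lower in 48 of 50 pairs that can be ranked; the 0.2 kcal/mol of a difference compares with 2.0 kcal/mol for a reaction energy on its own: at least double; the 0.5 kcal/mol reflects how the differences scatter, not how accurate the continuum model is.

The rule, applied to this pair, misses by 0.4 kcal/mol, within the 0.5 kcal/mol allowed; and the chloro member keeps the lower reaction energy from the gas phase to the conductor-like model of acetonitrile.

How often such an estimate holds was counted on some computed cases of the class; for further cases it may hold less often.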